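The question is which bonds change in `CCC(=O)[N:4]=[S@:1](C)[C:5](C)(C)[CH3:6]>>CCC(=O)[NH:4][S:1]C.C[C:5](C)=[CH2:6]`, what barrier two levels of theory give for this step, and where that barrier stands among steps of its class. The bonds to be made and broken are these: H6-N4 forms, H6-C6 breaks and C5-S1 breaks. The step drawn here, read from left to right, is a syn elimination of a sulfilimine over five centres, the nitrogen taking the beta hydrogen, giving an alkene and a sulfenamide. The reactant `CCC(=O)[N:4]=[S@:1](C)[C:5](C)(C)[CH3:6]` is a sulfilimine: S1 is a stereocentre as drawn and carries a methyl group, a tert-butyl group through C5, and a double bond to N4. N4 bears the propanoyl group. C5 is a quaternary carbon, joined to S1, C6 and two other methyl groups. C6 is one of the three methyl carbons of the tert-butyl group, and H6 is one of its hydrogens. C6-C5 rises to a double bond in the alkene `[CH2:6]=[C:5](C)C`, where C5 now bears two methyl groups and C6 two hydrogens. In the sulfenamide `CCC(=O)[NH:4][S:1]C`, N4 now bears the former H6, its bond to sulfur is drawn single, and S1 carries that bond and its methyl group. The geometries come from B3LYP-D3(BJ)/def2-SVP; the barriers, electronic energies in the gas phase, count from the reactant at its lowest located minimum. From B3LYP-D3(BJ)/def2-SVP to ωB97M-V/def2-TZVP this step's barrier goes from 20.6 kcal/mol to 32.5 kcal/mol: by +11.9 kcal/mol. For that change the class's median is +11.3 kcal/mol over 95 steps computed alike; eight of ten lie between +9.9 kcal/mol and +12.2 kcal/mol; this step lies inside that span. The class's median added to the barrier at B3LYP-D3(BJ)/def2-SVP estimates the barrier at ωB97M-V/def2-TZVP for a next step computed alike, 1.4 kcal/mol being the allowance: eight of ten or more of the counted steps lay inside. With nothing added this step's barriers at B3LYP-D3(BJ)/def2-SVP and at ωB97M-V/def2-TZVP lie 11.9 kcal/mol apart; counting the median in, the sum is 31.9 kcal/mol, the distance 0.6 kcal/mol: within the allowance. This step belongs to the 95 steps counted.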